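`C/[CH:3]=[CH:9]/C(F)(F)F.O=[N+]([O-])c1ccc([C:4](=[O:2])[O:8][OH:7])cc1>>C[C@H:3]1[C@H:9](C(F)(F)F)[O:7]1.O=[N+]([O-])c1ccc([C:4]([OH:2])=[O:8])cc1`

`C/[CH:3]=[CH:9]/C.O=[N+]([O-])c1ccc([C:4](=[O:2])[O:8][OH:7])cc1>>C[C@@H:3]1[C@@H:9](C)[O:7]1.O=[N+]([O-])c1ccc([C:4]([OH:2])=[O:8])cc1`

Taken from left to right as drawn, the one reaction is an epoxidation of an alkene by a peracid (the Prilezhaev reaction) and so is the other.

Same in both, for my own later reading: the peracid on the left-hand side, the carboxylic acid on the right-hand side, and the whole set of bond changes, so the bonds get told once for the two reactions. Left-hand side of each reaction: an alkene, with a double bond between C3 and C9, plus the peracid. In the peracid, C4 carries O2 as a double-bonded oxygen and O8 as a single-bonded one, O8 is bonded to O7, and O7 carries H7. Right-hand side of each reaction: an epoxide, a three-membered ring of C3, C9 and O7, plus the carboxylic acid, where O8 is now the double-bonded oxygen on C4 and O2 carries the former H7.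

New on the right: C3-O7, C9-O7 and H7-O2. Gone from the left: O7-O8 and O7-H7. C3-C9 drops to a single bond. C4-O2 drops to a single bond. O8-C4 rises to a double bond.

The one changed group stands on C9: a trifluoromethyl group in the trifluoromethyl member, a methyl group in the methyl member. On the left-hand side it is attached to an alkene carbon; on the right-hand side, to a ring carbon of the epoxide. On both sides it stands directly on an atom whose bonds change.

A difference of 1.0 kcal/mol or less is too close to call; above that, the lower reaction energy is the more negative or less positive one; gas phase and electronic energy are common to the four reaction energies; structures are not part of the comparison: reactants and products are those optimised at B3LYP-D3(BJ)/def2-SVP for both levels; either member's reaction energy is a difference between the separate, relaxed molecules of the two sides: right-hand side less left-hand side.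

The reaction energies at M06-2X/def2-TZVP are -54.1 kcal/mol (the trifluoromethyl member) and -56.8 kcal/mol (the methyl member), so that the methyl member lies 2.7 kcal/mol lower.

For the reaction energy at ωB97M-V/def2-TZVP the calculation returns -50.8 kcal/mol for the trifluoromethyl member and -53.7 kcal/mol for the methyl member: a difference of 2.9 kcal/mol, and the methyl member lies lower.

Subtracting the trifluoromethyl member's reaction energy from the methyl member's gives the energy of a formal exchange: the methyl member's reaction forwards, the trifluoromethyl member's backwards.

Between M06-2X/def2-TZVP and ωB97M-V/def2-TZVP the shifts in reaction energy are +3.3 kcal/mol for the trifluoromethyl member, +3.1 kcal/mol for the methyl member; that takes the difference from -2.7 kcal/mol to -2.9 kcal/mol: a change of 0.2 kcal/mol.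

Within the class (570 counted pairs from 412 reactions), by size, reaction energies shift by 3.1 kcal/mol in the median and differences change by 0.1 kcal/mol; eight in ten differences change by no more than 0.4 kcal/mol; ranking is possible at M06-2X/def2-TZVP for 315 pairs: at ωB97M-V/def2-TZVP the ranking comes out the same in 292, opposite in none, too close to call in 23; this pair is part of that count.

On a further pair from this class, take the difference at ωB97M-V/def2-TZVP to be its value at M06-2X/def2-TZVP: within 0.4 kcal/mol of that value eight times out of ten; the ranking is kept in 292 of 315 ranked pairs; one reaction energy alone shifts by 3.1 kcal/mol in the median, at least double the 0.1 kcal/mol of a difference; the accuracy of either level is not what these counts test.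

In this pair the difference changes by 0.2 kcal/mol, within the rule's 0.4 kcal/mol; the methyl member stays the lower member, at M06-2X/def2-TZVP and at ωB97M-V/def2-TZVP.

How often such an estimate holds was counted on some computed cases of the class; for further cases it may hold less often.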